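In `c1ccc([CH:2]=[N+:9]=[N-:1])cc1.C1CC[C:3](=[S:6])CC1>>c1ccc([C@@H:2]2[N:9]=[N:1][C:3]3(CCCCC3)[S:6]2)cc1`, a phenyl group and one hydrogen sit on C2, and the remaining bond of C2 is a double bond to N9. N9 carries the formal positive charge and is doubly bonded to the terminal atom N1, which carries the formal negative charge. In the partner molecule, C3 belongs to a six-membered carbocycle, stands between two methylene groups of that ring, and holds S6 by a double bond. The step drawn here, read from left to right, is a 1,3-dipolar cycloaddition of a diazo compound to a thiocarbonyl group.

Two bonds form: C2-S6 links the phenyl-bearing carbon of the diazo compound to the sulfur, and N1-C3 links the terminal nitrogen to the thiocarbonyl carbon. C2-N9 drops to a single bond, and S6-C3 drops to a single bond. The product is neutral at every atom, the formal charges on N9 and N1 having gone. Its new ring runs through C2, N9, N1, C3 and S6. C2 now bears the phenyl group, the hydrogen, N9 and S6; these four different substituents make it a stereocentre, drawn with one defined configuration. C3 now bears N1, S6 and the two methylene groups, and it is a spiro atom, shared by the new ring and the carbocycle. S6 now stands between C2 and C3, joined to each by a single bond.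

Geometries from B3LYP-D3(BJ)/def2-SVP; on them electronic energies in the gas phase, barriers from the separated molecules. -8.8 kcal/mol: by so much this step's barrier moves from B3LYP/def2-SVP, 10.9 kcal/mol, to B3LYP-D3(BJ)/def2-SVP, 2.1 kcal/mol. Of its class 41 steps are computed alike: for them that move has a median of -8.4 kcal/mol, and eight of ten lie between -9.2 kcal/mol and -6.5 kcal/mol: this step lies inside that span. What to allow for on a next step of this class computed alike: 1.9 kcal/mol around the barrier at B3LYP/def2-SVP with the class's median added, as in eight of ten or more of these steps. Left as it stands, this step's 10.9 kcal/mol at B3LYP/def2-SVP lies 8.8 kcal/mol from its barrier at B3LYP-D3(BJ)/def2-SVP; the sum with the median, 2.5 kcal/mol, is 0.4 kcal/mol off, within the allowance. This step belongs to the 41 steps counted.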